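`C[C:7]1=[CH:9][S:8][C@H:4]1OC(F)(F)F`

When you quote the barrier of this step, which number do you actually mean?

Start with the bonds S8-C4, S8-C9, C7-C4 and C9-C7, and read them off the reaction as drawn: `C[C:7]1=[CH:9][S:8][C@H:4]1OC(F)(F)F>>C/[C:7]([CH:9]=[S:8])=[CH:4]\OC(F)(F)F`. S8-C4 breaks. S8-C9 rises to a double bond. C7-C4 rises to a double bond, and C9-C7 drops to a single bond. No pair of atoms that was apart becomes bonded. The reactant carries a four-membered ring with one sulfur atom in it, and the product has no ring at all. The methyl group stays on C7, and the trifluoromethoxy group stays on C4.

As drawn, from left to right, this step is a four-electron ring opening of a 2H-thiete.

Your question now splits into smaller ones. How high is the saddle point between these two structures? How far does that height move when the energy is evaluated by another method on the same geometries? And how far does it move when a continuum medium surrounds the molecule?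

An energy needs a fixed convention before it can mean anything. The level is ωB97M-V/def2-TZVP//B3LYP-D3(BJ)/def2-SVP in the gas phase, the energies are given in electronic energy and a barrier is counted from the reactant at its lowest located minimum, unless something else is named. Under that convention the calculation places the saddle point at a barrier of 22.4 kcal/mol in electronic energy above the reactant at its lowest located minimum at ωB97M-V/def2-TZVP//B3LYP-D3(BJ)/def2-SVP in the gas phase.

Now keep every structure as it stands and change only the way the energy is evaluated. With the saddle point and the minima on both sides kept as optimised at B3LYP-D3(BJ)/def2-SVP, the barrier in electronic energy above the reactant at its lowest located minimum in the gas phase comes to 16.3 kcal/mol at B3LYP-D3(BJ)/def2-SVP, 16.8 kcal/mol at B3LYP-D3(BJ)/def2-TZVP, 20.2 kcal/mol at PBE0-D3(BJ)/def2-TZVP and 22.4 kcal/mol at ωB97M-V/def2-TZVP. Each of these numbers belongs to one and the same saddle point.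

Next, take the method that produced the geometries as the yardstick. For the first comparison, with B3LYP-D3(BJ)/def2-SVP as the reference, B3LYP-D3(BJ)/def2-TZVP//B3LYP-D3(BJ)/def2-SVP moves the barrier, counted from the reactant at its lowest located minimum, by no more than 0.5 kcal/mol, in electronic energy in the gas phase: the two values count as about the same. For the second, with B3LYP-D3(BJ)/def2-SVP as the reference, PBE0-D3(BJ)/def2-TZVP//B3LYP-D3(BJ)/def2-SVP gives a barrier, counted from the reactant at its lowest located minimum, that is 3.9 kcal/mol higher, in electronic energy in the gas phase.

Last comes the medium, with two solvents and two continuum models for each. Beginning with the first solvent, going from the gas phase to a conductor-like polarizable continuum model of acetonitrile at B3LYP-D3(BJ)/def2-SVP, in electronic energy, moves the barrier, counted from the reactant at its lowest located minimum, by 0.5 kcal/mol: the two values count as about the same. Staying with that solvent, going from the gas phase to the SMD (solvation model based on density) continuum model of acetonitrile at B3LYP-D3(BJ)/def2-SVP, in electronic energy, moves the barrier, counted from the reactant at its lowest located minimum, by 0.5 kcal/mol: the two values count as about the same. Turning to the other solvent, going from the gas phase to a conductor-like polarizable continuum model of toluene at B3LYP-D3(BJ)/def2-SVP, in electronic energy, moves the barrier, counted from the reactant at its lowest located minimum, by 0.2 kcal/mol: the two values count as about the same. Again with that solvent, going from the gas phase to the SMD (solvation model based on density) continuum model of toluene at B3LYP-D3(BJ)/def2-SVP, in electronic energy, moves the barrier, counted from the reactant at its lowest located minimum, by 0.3 kcal/mol: the two values count as about the same.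

Where does the step lead? Both ends of the path are minima, and the gap between them is the final thing to ask about.

The step shows a -9.1 kcal/mol reaction energy in electronic energy between the minima at the two ends of the path at B3LYP-D3(BJ)/def2-SVP in the gas phase.

The step ends with a -2.3 kcal/mol reaction energy in electronic energy between the minima at the two ends of the path at ωB97M-V/def2-TZVP//B3LYP-D3(BJ)/def2-SVP in the gas phase.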